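Two bonds have to be made in `[Cl:6][C:9][Cl:2].CN(C)C(=O)[C:8](C)=[CH2:3]>>CN(C)C(=O)[C@:8]1(C)[C@:9]([Cl:6])([Cl:2])[CH2:3]1`: C9-C3 and C9-C8. Both are new bonds at C9. The double bond C3-C8 drops to a single bond. No bond breaks as drawn: Cl6 and Cl2 stand on C9 on both sides of the arrow.

What are these atoms in the two partners? C9 is the carbon of dichlorocarbene: as drawn it has Cl6 and Cl2 as its neighbours and nothing else. C3 and C8 are the two carbons of the alkene. C3 is the methylene end, with two hydrogens. C8 has no hydrogen: it bears a methyl group and the carbonyl carbon of the dimethylamide group.

What does the product look like? C9, C8 and C3 close a three-membered ring. Each of these ring atoms has four bonds as drawn: C9 has Cl6, Cl2, C3 and C8; C3 has C8, C9 and its two hydrogens; C8 has C3, C9, the methyl group and the carbonyl carbon. C8 therefore bears four different groups in the product, and the product is drawn with one configuration at that centre.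

What of the rest of the molecule? The dimethylamide group is drawn alike on both sides: its carbon-oxygen double bond, its nitrogen and the two methyl groups on that nitrogen carry no label, and none of their bonds changes as drawn. The methyl group on C8 stays where it is.

How many saddle points lie on the way? This is a single step: the complex of the partners passes through one transition state, with the amide carbonyl group s-cis to the double bond C3-C8, to the product.

How high is that saddle point? No structure was relaxed in a solvent: each number there rests on single points at the gas-phase geometries and is set against the gas phase; energies are electronic, at B3LYP-D3(BJ)/def2-SVP, the barrier counted from the complex of the two partners; 0.5 kcal/mol or less counts as about the same. For this addition the calculation finds a barrier of 3.5 kcal/mol in the gas phase.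

In the conductor-like model acetonitrile raises the barrier by 0.5 kcal/mol and toluene raises it by 0.3 kcal/mol: both count as about the same as in the gas phase. In SMD acetonitrile lowers the barrier by 0.1 kcal/mol and toluene lowers it by 0.2 kcal/mol: both count as about the same as in the gas phase. Between the conductor-like model and SMD the barrier differs most for acetonitrile: by 0.6 kcal/mol, SMD's being the lower.

Charges are IAO charges. The labelled atoms are the carbene carbon C9 with Cl6 and Cl2 on it and the alkene carbons C8 and C3; C9-C3 and C9-C8 form at them, and C3-C8 drops to a single bond. The labelled atoms bear 0.14 e less charge, whatever its sign, at the transition state than at the reactant end of the path. Take 100 steps computed alike whose labelled atoms bear over 0.10 e less charge, signs aside, at the transition state: acetonitrile in the conductor-like model lowers the barrier in 31 of them, leaves it about the same in 36 and raises it in 33; this step is among the 36 with about the same barrier; in SMD acetonitrile leaves this step's barrier about the same.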